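Start with what sits on the reacting atoms in `N#Cc1ccc([C@H:7]2[CH:11]=[CH:3][CH2:9][CH:6]=[CH:8]2)cc1>>N#Cc1ccc(-[c:7]2[cH:11][cH:3][cH:9][cH:6][cH:8]2)cc1.[H][H]`. As drawn, from left to right, this step is a loss of dihydrogen from a cyclohexa-1,4-diene to an arene. The reactant has a six-membered carbon ring, and the two atoms that lose hydrogen, C7 and C9, stand across that ring from each other, with two ring carbons between them on either side. C7 is the substituted one: it carries H7 and a benzene ring, and that benzene ring has a cyano group para to the point of attachment. C9 is a plain methylene carbon: it carries H9 and another hydrogen, with no other group on it. Between them run the two ring double bonds, C11-C3 on one side and C6-C8 on the other. C11 and C8 are the ring neighbours of C7, C3 and C6 are the ring neighbours of C9, and each of these four alkene carbons bears one hydrogen. Two bonds break: H7-C7 and C9-H9. One bond forms: H7-H9, which joins the two departing hydrogens into dihydrogen, the other product. The cyano group and its benzene ring are untouched by these changes. In the six-membered ring, C7-C11, C7-C8, C3-C9 and C9-C6 gain double-bond character, and C11-C3 and C6-C8, drawn as double bonds in the reactant, become bonds of the new ring. What is new in the organic product is a second benzene ring, built from those six carbons and joined through C7 to the ring with the cyano group; C7 now bears that aryl group alone, and C9 bears one hydrogen. The geometries come from B3LYP-D3(BJ)/def2-SVP; the barriers, electronic energies in the gas phase, count from the reactant at its lowest located minimum. This step's barrier reads 45.4 kcal/mol at B3LYP-D3(BJ)/def2-SVP and 48.9 kcal/mol at ωB97M-V/def2-TZVP, a move by +3.5 kcal/mol. That move has a median of +3.6 kcal/mol in its class (73 steps computed alike) and runs from +3.2 kcal/mol to +4.0 kcal/mol in eight of ten: this step lies inside that span. In eight of ten or more of these steps the class's median, added to the barrier at B3LYP-D3(BJ)/def2-SVP, gave the barrier at ωB97M-V/def2-TZVP to within 0.4 kcal/mol: on a next step of the class computed alike allow for that much. For this step too the sum came within the allowance: 49.0 kcal/mol, 0.1 kcal/mol from its barrier at ωB97M-V/def2-TZVP; taken as it is, the barrier at B3LYP-D3(BJ)/def2-SVP misses that at ωB97M-V/def2-TZVP by 3.5 kcal/mol; this step is itself among the 73 steps counted.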